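Notes to self on the hydrazine fragmentation, `C[N:9]([NH:1][CH:4](C)[CH3:7])[CH3:3]>>[H]/[N:1]=[CH:4]/C.C[N:9]=[CH2:3].[CH4:7]`.

On seeing the structures the forecaster thought of a six-centre fragmentation of the retro-ene type. The forecaster pictured a methyl group as the acceptor of the hydrogen. It reasoned that the bonds given up would be about paid back by the methane carbon-hydrogen bond plus two carbon-nitrogen pi bonds, so that the two sides should lie close in energy. The forecaster argued that three bonds would have to be partly broken at once. It thought that a carbon as hydrogen acceptor, with a radical-like methyl in the middle of things, should put the barrier above ordinary retro-ene values. The nitrogen-nitrogen bond was expected to be strongly stretched, since the forecaster judged it the weakest of the three. The carbon-hydrogen bond on the N-methyl group was expected to be only moderately stretched. From the balanced energies and the degree of stretching the forecaster concluded that the transition state should be central.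

Now my own reading of the drawing, so I have the labels straight. The reactant is `C[N:9]([NH:1][CH:4](C)[CH3:7])[CH3:3]`. The reacting atoms make a six-membered ring: H3, C3, N9, N1, C4, C7, with C7 next to H3 again. Between reactant and products, C3-H3 breaks, N9-N1 breaks, C4-C7 breaks, and C7-H3 forms. C3-N9 rises to a double bond and C4-N1 rises to a double bond. That gives three products: the imine `[H]/N=C/C`, the imine `C=NC` and methane, `C`.

Geometry at the saddle point comes next. The calculation gives lengths of 1.55 Å for C7-H3 and 1.24 Å for C3-H3 and 1.90 Å for N9-N1 and 2.36 Å for C4-C7 at the transition state. On the two bonds to the hydrogen: C7-H3 at the transition state, 1.55 Å, is longer than C3-H3, 1.24 Å.

Before any bond orders, a note on what they mean: the bond orders are of Wiberg's kind, in the IAO basis and the charges are IAO charges, at B3LYP-D3(BJ)/def2-SVP on the data set's geometries. For the three breaking bonds the calculation gives a bond order of 0.60 for C3-H3 at the transition state, a bond order of 0.52 for N9-N1 and a bond order of 0.35 for C4-C7. The forming bond shows a bond order of 0.33 for C7-H3. The two carbon-nitrogen bonds show a bond order of 1.27 for C3-N9 and a bond order of 1.53 for C4-N1. On how far each bond to the hydrogen has come: C7-H3 has made 33% of its change in bond order, and C3-H3 has made 37% of its change in bond order. For the two bonds between heavy atoms: N9-N1 has made 49% of its change in bond order, and C4-C7 has made 65% of its change in bond order. Comparing the methyl release with the hydrogen transfer: at the transition state, C4-C7 is further along than C3-H3, and at the transition state, C7-H3 is less advanced than C4-C7. As an overall figure, on average the four forming and breaking bonds stand at 46% of their change in bond order at the transition state. The calculation also gives a synchronicity of 0.84 at the transition state. A look at the charges on the departing methyl carbon and its hydrogen: the calculation gives C7 with a charge of -0.53 e at the transition state and H3 with a charge of 0.16 e.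

Now the energies, and the convention for them: barriers are counted from the reactant as the data set optimised it on its own; unless something else is named they are given in electronic energy, in the gas phase, at B3LYP-D3/TZVP. The RGD1 data set reports no path followed from this saddle point at a DFT level; it assigned the saddle point to this reaction with a trained classifier; the energies, at B3LYP-D3/TZVP, are the set's own, and the bond orders and charges are ours, at B3LYP-D3(BJ)/def2-SVP on the set's geometries. The calculation gives a barrier of 88.1 kcal/mol in electronic energy at B3LYP-D3/TZVP in the gas phase (above the reactant as the data set optimised it on its own). For the balance between the two sides it gives a reaction energy in electronic energy at B3LYP-D3/TZVP in the gas phase (between the molecules of the two sides, each as the data set optimised it on its own) that comes to 8.6 kcal/mol. At this level, with the products taken separately, the reaction is more uphill than the near balance the forecaster expected. For the back reaction the calculation gives a 79.5 kcal/mol reverse barrier in electronic energy at B3LYP-D3/TZVP in the gas phase (above the separate products, each as the data set optimised it on its own).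

Verdicts, item by item. On the barrier: the blind forecast of 68.0 kcal/mol for the barrier in electronic energy at B3LYP-D3/TZVP in the gas phase (above the reactant as the data set optimised it on its own) was 20.1 kcal/mol too low. On the bond from the N-methyl carbon to the hydrogen: the blind forecast of 1.42 Å for C3-H3 at the transition state was 0.18 Å too long. On the nitrogen-nitrogen bond: the forecast of 1.95 Å for N9-N1 was 0.05 Å too long, which counts as a hit. On the position of the transition state: the blind forecast that the transition state would be central holds: this is a central transition state.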